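Look at what is drawn on the board. In `[N-:8]=[N+:4]=[CH:6]S(=O)(=O)c1ccccc1` the carbon C6 carries one hydrogen and a phenylsulfonyl group, and it is doubly bonded to N4. N4 has the formal positive charge, and the terminal N8 has the formal negative charge. In `[CH:7]#[C:5]OC` a methoxy group sits on C5, and C7, at the other end of the triple bond, carries a hydrogen.

What can happen when you bring these two together? The ends of the three-atom chain, C6 and N8, each take one carbon of the alkyne, and a ring closes. You can lay the alkyne across that chain in two ways, and that is the fork in this case. On the substituted carbon at carbon path, C6 meets the methoxy-bearing carbon: C6-C5 forms and N8-C7 forms. Written out with its labels, that reaction is `O=S(=O)(c1ccccc1)[CH:6]=[N+:4]=[N-:8].CO[C:5]#[CH:7]>>CO[C:5]1=[CH:7][N:8]=[N:4][C@H:6]1S(=O)(=O)c1ccccc1`. On the substituted carbon at nitrogen path, the alkyne is laid the other way: C6-C7 forms and N8-C5 forms, as in `O=S(=O)(c1ccccc1)[CH:6]=[N+:4]=[N-:8].CO[C:5]#[CH:7]>>CO[C:5]1=[CH:7][C@H:6](S(=O)(=O)c2ccccc2)[N:4]=[N:8]1`. On both paths, C6-N4 drops to a single bond and C5-C7 drops to a double bond. Both products contain a five-membered ring, with the methoxy group on C5 and the phenylsulfonyl group on C6. What differs is the neighbour of C5: it is bonded to C6 in `CO[C:5]1=[CH:7][N:8]=[N:4][C@H:6]1S(=O)(=O)c1ccccc1` and to N8 in `COC1=C[C@H](S(=O)(=O)c2ccccc2)N=N1`.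

Which way should the structures lean? Picture a forecaster with these drawings in hand. The forecaster reasoned that the sulfonyl group would lower the empty orbital of the dipole, and that the methoxy group would raise the filled orbital of the alkyne. It expected the filled orbital to be largest on C7 and the empty orbital to be concentrated on C6, though the latter is probably mistaken, as the empty orbital of such a diazo compound lies mainly on the nitrogens. On the forecaster's premise, matching the large coefficients would put C6 against C7 and N8 against C5. The forecaster argued that charges should point the same way, with negative charge on C7 pairing with C6, but it mistook that carbon for the electrophilic end, which in a diazo compound is the terminal nitrogen. It also reasoned that C6 bonding to C5 would bring the two substituted carbons directly against each other, while the other alignment would keep them apart across the ring. The forecaster expected that the substituted carbon at nitrogen path would have the lower barrier, and that the gap between the two would be clear.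

One convention for everything below: energies are given in electronic energy at ωB97M-V/def2-TZVP//B3LYP-D3(BJ)/def2-SVP in the gas phase, unless something else is named, and a barrier is counted from the separated molecules. On the ordering of the two barriers, the blind forecast that the substituted carbon at nitrogen path would have the lower barrier does not hold: the barrier in electronic energy above the separated molecules at ωB97M-V/def2-TZVP//B3LYP-D3(BJ)/def2-SVP in the gas phase on the substituted carbon at carbon path, 16.4 kcal/mol, is lower than that on the substituted carbon at nitrogen path, 18.9 kcal/mol. The blind forecast of 5.0 kcal/mol for the gap by which the substituted carbon at nitrogen path would lie below the other, both barriers taken in electronic energy above the separated molecules at ωB97M-V/def2-TZVP//B3LYP-D3(BJ)/def2-SVP in the gas phase, came out 7.5 kcal/mol too large.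

What do the two saddle points look like? In both transition states the reacting atoms form a ring of five atoms. One saddle point has lengths of 2.20 Å for C6-C5 and 2.38 Å for N8-C7 at the transition state of the substituted carbon at carbon path. Its rival has lengths of 2.23 Å for C6-C7 and 2.48 Å for N8-C5 at the transition state of the substituted carbon at nitrogen path.

How far along are these bonds? You need a yardstick for that: by bond order is meant the Wiberg bond order in the IAO basis, at B3LYP-D3(BJ)/def2-SVP. Measured that way, the transition state is early in both paths. The two paths are about the same in the mean share of their change in bond order that the two forming bonds have made and the synchronicity, all at the transition state.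

Now set the two saddle points against each other on energy: the barrier in electronic energy above the separated molecules at ωB97M-V/def2-TZVP//B3LYP-D3(BJ)/def2-SVP in the gas phase of the substituted carbon at nitrogen path lies 2.5 kcal/mol above that of the substituted carbon at carbon path. The substituted carbon at carbon path is favoured over the substituted carbon at nitrogen path, of the paths computed.

Next, look past the saddle points to the products you drew at the start. The reaction energy in electronic energy between the separate, relaxed molecules of the two sides at ωB97M-V/def2-TZVP//B3LYP-D3(BJ)/def2-SVP in the gas phase on the substituted carbon at nitrogen path, -66.0 kcal/mol, is lower than that on the substituted carbon at carbon path, -63.9 kcal/mol.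

A final comparison is yours to weigh: the barrier in electronic energy above the separated molecules at B3LYP-D3(BJ)/def2-SVP in the gas phase on the substituted carbon at carbon path, 11.0 kcal/mol, and that on the substituted carbon at nitrogen path, 11.8 kcal/mol, are about the same.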